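`CC(C)(C)/[CH:7]=[N+:9](/C)[O-:8].CC(=O)[C:1]#[CH:3]`

Student: When these two molecules join to a ring, how do I follow what the bonds do along the way?

Start with the bonds themselves. C7-C3 forms and O8-C1 forms; these are the two new bonds. Nothing is marked as breaking. Now the molecules. One partner is `CC(C)(C)/[CH:7]=[N+:9](/C)[O-:8]`: C7 is doubly bonded to N9, N9 bears a methyl group and a formal positive charge, and O8 on N9 bears the formal negative charge. C7 also carries the tert-butyl group. The other partner is `CC(=O)[C:1]#[CH:3]`: a triple bond between C1 and C3, where C3 is the end with the hydrogen and C1 holds the acetyl group. The product is `CC(=O)[C:1]1=[CH:3][C@H:7](C(C)(C)C)[N:9](C)[O:8]1`, a ring of five atoms made up of C1, C3, C7, N9 and O8. In the drawing C7-N9 drops to a single bond, and the triple bond C3-C1 drops to a double bond.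

That leaves the open questions. Where do the atoms stand at the start of the stretch in which the bonds change, and what is the energy there? Where does the transition state lie, and how high is it? Do the two new bonds change together or one after the other?

Two conventions are needed for the answers. For the energies, barriers are counted from the complex of the two partners; unless something else is named they are given in electronic energy, in the gas phase, at B3LYP-D3(BJ)/def2-SVP. For the bonds, the bond orders are of Wiberg's kind, in the IAO basis.

Look at the reactant end, and there at the two gaps that have to close, the one from C7 to C3 and the one from O8 to C1. In the calculation, 2% into the stretch of the path in which the bonds change, the electronic energy at B3LYP-D3(BJ)/def2-SVP in the gas phase stands at 8.5 kcal/mol above the complex of the two partners; C7-C3 is 2.61 Å long (bond order 0.07), O8-C1 is 2.64 Å long (0.05).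

Next, the top of the path. As for its place, the transition state lies at 35% of the stretch of the path in which the bonds change. The climb to it comes out as a barrier of 14.9 kcal/mol in electronic energy above the complex of the two partners at B3LYP-D3(BJ)/def2-SVP in the gas phase. A second energy on the same geometry yields a barrier of 18.6 kcal/mol in electronic energy above the complex of the two partners at ωB97M-V/def2-TZVP//B3LYP-D3(BJ)/def2-SVP in the gas phase.

Now go toward the product end and watch the same two contacts again, the carbon-carbon one and the oxygen-carbon one, each with its length and its bond order. Compare the two entries with each other as you read them. On the product side, 76% into the stretch of the path in which the bonds change, the electronic energy at B3LYP-D3(BJ)/def2-SVP in the gas phase stands at 6.2 kcal/mol below the complex of the two partners; C7-C3 is 1.58 Å long (bond order 0.91), O8-C1 is 1.84 Å long (0.65).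

One question is still open, that of the sequence of the two new bonds. The computed bond orders settle it: along the path O8-C1 lags behind C7-C3.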